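`[CH3:3][OH:8].C[C@H](C(F)(F)F)[CH:6]=[O:1]>>[CH2:3]=[O:8].C[C@H](C(F)(F)F)[CH2:6][OH:1]`

`[CH3:3][OH:8].C[C@H](c1ccoc1)[CH:6]=[O:1]>>[CH2:3]=[O:8].C[C@H](c1ccoc1)[CH2:6][OH:1]`

Each of the two reactions drawn here, read from left to right, is an uncatalysed transfer of two hydrogens from an alcohol to a carbonyl group.

One group is all that changes between the two drawings: where the trifluoromethyl member has a trifluoromethyl group, a carbon bearing three fluorines, the 3-furyl member has a 3-furyl group. That group is a five-membered ring of four carbons and one oxygen, joined through a ring carbon that is not bonded to the ring oxygen. Both members use methanol as the alcohol, with H3 on C3 and H8 on O8. The carbonyl partner in each is an aldehyde, with C6 double-bonded to O1. C6 is attached to a carbon that holds a methyl group, a hydrogen and the changed group. That places the changed group on the neighbour of C6, on an atom that gains and loses no bond. In both members H3-C3 breaks and O8-H8 breaks, while H3-C6 forms and H8-O1 forms. C3-O8 rises to a double bond, and C6-O1 drops to a single bond. The products are formaldehyde, made up of C3 and O8 with their two remaining hydrogens, and a primary alcohol in which C6 carries the former H3 and O1 carries the former H8.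

A gap is called only where it is larger than 1.0 kcal/mol; every barrier below is an electronic energy at B3LYP-D3(BJ)/def2-SVP; no structure is optimised anew in the solvent model: the geometries are the gas-phase ones; the two barriers have the same kind of zero: the separated molecules.

In the gas phase, the trifluoromethyl member has a barrier of 19.6 kcal/mol and the 3-furyl member one of 20.9 kcal/mol; the trifluoromethyl member's is the lower by 1.3 kcal/mol.

The trifluoromethyl member comes to a barrier of 21.0 kcal/mol in a conductor-like polarizable continuum model of toluene, the 3-furyl member to one of 22.2 kcal/mol: the trifluoromethyl member has the lower barrier, by 1.2 kcal/mol.

The change from the gas phase to the conductor-like model of toluene moves the trifluoromethyl member's barrier by +1.4 kcal/mol and the 3-furyl member's by +1.3 kcal/mol; taken as the 3-furyl member's barrier less the trifluoromethyl member's, the gap is +1.3 kcal/mol in the gas phase and +1.2 kcal/mol in the conductor-like model of toluene, a move of 0.1 kcal/mol.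

Across 250 counted pairs of 226 reactions in this class, barriers move by 1.4 kcal/mol in the median, gaps by 0.2 kcal/mol, each taken without its sign; in eight of ten pairs the gap moves by 0.5 kcal/mol at most; among the 136 pairs with a called gap in the gas phase the order is the same in the conductor-like model of toluene for 121, the other way round for none and too close to call for 15; this pair is among those counted.

Where a further pair of the class comes in, the gap in the gas phase carries over to the conductor-like model of toluene as it is, within 0.5 kcal/mol in eight cases of ten; against a gap's 0.2 kcal/mol, a barrier's own median move is 1.4 kcal/mol: twice as much or more; how true the continuum model is lies outside these numbers.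

This pair's gap moves by 0.1 kcal/mol, within the allowance of 0.5 kcal/mol; the pair's order holds: the trifluoromethyl member has the lower barrier in the gas phase and in the conductor-like model of toluene.

How often such an estimate holds was counted on some computed cases of the class; for further cases it may hold less often.

Outside that comparison, on the same geometries, the more reliable ωB97M-V/def2-TZVP gives gas-phase barriers of 29.0 kcal/mol for the trifluoromethyl member and 29.8 kcal/mol for the 3-furyl member.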